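Let us start with what is on the board. One partner is `O=[C:4]1[O:1][CH:5]1[OH:9]`, a three-membered ring made of C4, O1 and C5. C4 carries a carbonyl oxygen outside the ring, and C5 carries a hydroxyl group, O9 with H9 on it. The other partner is `O[CH:8]=[O:7]`, where C8 bears a hydrogen, a hydroxyl group and the doubly bonded O7. The product we have to reach is `O=[C:4]([O:1][CH:5]=[O:9])[CH:8](O)[OH:7]`.

Now we read off the bond changes. C8-C4 forms and O7-H9 forms. C4-C5 breaks and O9-H9 breaks. C5-O9 rises to a double bond, and C8-O7 drops to a single bond. In the product C5 is a formyl carbon still attached to O1, and C8 carries two hydroxyl groups next to C4.

What would one expect from the drawing alone? The forecaster reasoned that C8 is a poor nucleophile, and it reasoned that pushing this carbon onto C4 is the demanding part. It thought that O7 would turn basic only once the new carbon-carbon bond is largely made. It thought likewise that O9-H9 would turn acidic only once the ring bond has stretched and C5 has taken on carbonyl character. The forecaster concluded that C8-C4 should change before O9-H9. The proton was expected to move in a distinct second phase through a single saddle, so the path should show two stages. The transition state was expected to be late, with the carbon skeleton rearranged by then. For the barrier the forecaster expected a demanding attack that ring opening would ease somewhat.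

Now we walk the path itself, and we need our conventions. For the energies, unless something else is named, an energy here is an electronic energy at B3LYP-D3(BJ)/def2-SVP in the gas phase, and a barrier is counted from the complex of the two partners. For the bonds, bond orders are Wiberg bond orders in the IAO basis.

Where does the top of the hill lie, and where does H9 stand between its two oxygens there? In the calculation, at 38% of the stretch of the path in which the bonds change the electronic energy at B3LYP-D3(BJ)/def2-SVP in the gas phase is 47.1 kcal/mol above the complex of the two partners, with C8-C4 at 2.26 Å (bond order 0.26), O7-H9 at 1.06 Å (0.60), C4-C5 at 1.79 Å (0.46), O9-H9 at 1.41 Å (0.25). On the position of that saddle point: the blind forecast that the transition state would be late does not hold: judged by how far the bond changes have come, the transition state is central.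

Next we ask about sequence, proton against carbon skeleton. Along the path O9-H9 and O7-H9 change together. For the new carbon-carbon bond, C8-C4 is half changed at 57% of the stretch of the path in which the bonds change. The blind forecast that C8-C4 would change before O9-H9 along the path does not hold: along the path C8-C4 lags behind O9-H9.

Then the shape of the whole path. The forecast that the path would run in two stages does not hold: the path runs in one stage.

What is left to look at near the product end? There we watch the distance from C8 to C4 and what remains of the old ring bond: at 98% of the stretch of the path in which the bonds change the electronic energy at B3LYP-D3(BJ)/def2-SVP in the gas phase is 17.9 kcal/mol above the complex of the two partners, with C8-C4 at 1.84 Å (bond order 0.74), O7-H9 at 0.97 Å (0.78), C4-C5 at 2.13 Å (0.03), O9-H9 at 1.75 Å (0.08).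

That leaves the height of the climb. From the path's own geometry level we have a barrier of 47.1 kcal/mol in electronic energy above the complex of the two partners at B3LYP-D3(BJ)/def2-SVP in the gas phase. A single-point energy on the same geometries yields a barrier of 48.7 kcal/mol in electronic energy above the complex of the two partners at ωB97M-V/def2-TZVP//B3LYP-D3(BJ)/def2-SVP in the gas phase. As to the number put forward in advance, the blind forecast of 38.0 kcal/mol for the barrier in electronic energy above the complex of the two partners at B3LYP-D3(BJ)/def2-SVP in the gas phase was 9.1 kcal/mol too low.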